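`CC(C)(C)C[C@:5]1([Br:2])[N:7]=[N:9]1>>CC(C)(C)C[C:5][Br:2].[N:7]#[N:9]`

`N#CC[C@@:5]1([Br:2])[N:7]=[N:9]1>>N#CC[C:5][Br:2].[N:7]#[N:9]`

The two reactions drawn here belong to one class: read from left to right, each is a loss of dinitrogen from a diazirine to a carbene.

The tert-butyl member and the cyano member share the same core: a diazirine, a three-membered ring made of one carbon and two nitrogen atoms, with a bromine atom on the ring carbon. The ring atoms are C5, N7 and N9; the nitrogen atoms are joined by a double bond, and Br2 is attached to C5. In both reactions the bonds C5-N7 and C5-N9 break, and no new bond forms between separate atoms. N7 and N9 leave as dinitrogen, drawn with a triple bond. The other product is a carbene: C5 remains bonded to Br2 and to a methylene carbon. This methylene carbon carries the one group that differs, a tert-butyl group in the tert-butyl member and a cyano group in the cyano member. The changed group therefore sits next to C5, on the neighbouring carbon, and not on a ring atom.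

One set of geometries, from B3LYP-D3(BJ)/def2-SVP, serves both levels; the barriers are told in electronic energy, in the gas phase; which barrier is the lower is said only for gaps over 1.0 kcal/mol; a barrier means, for both members, the height above the reactant at its lowest located minimum.

For the tert-butyl member the barrier at B3LYP/def2-SVP is 34.8 kcal/mol, for the cyano member it is 34.3 kcal/mol: the two lie 0.5 kcal/mol apart, too close to call.

At B3LYP-D3(BJ)/def2-SVP the calculation gives 34.8 kcal/mol for the tert-butyl member and 33.7 kcal/mol for the cyano member; between the two lies a gap of 1.1 kcal/mol, the cyano member being the lower.

Set against B3LYP/def2-SVP, B3LYP-D3(BJ)/def2-SVP moves the tert-butyl member's barrier by 0.0 kcal/mol and the cyano member's by -0.6 kcal/mol; the gap between the two, counted as the cyano member's barrier less the tert-butyl member's, changes from -0.5 kcal/mol to -1.1 kcal/mol, by 0.6 kcal/mol.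

For the 102 pairs counted in this class, which 78 reactions make up, the same change of level moves a barrier by 0.5 kcal/mol in the median and a pair's gap by 0.4 kcal/mol, sizes without sign; eight of ten gaps move by 0.7 kcal/mol or less; the order that is called at B3LYP/def2-SVP, in 61 pairs, stands at B3LYP-D3(BJ)/def2-SVP in 55, is turned round in none and is too close to call in 6; this pair is one of those counted.

Should a further pair of this class come up, the gap at B3LYP/def2-SVP carries over to B3LYP-D3(BJ)/def2-SVP as it is, within 0.7 kcal/mol in eight cases of ten; a barrier by itself moves by 0.5 kcal/mol in the median, more than a gap (0.4 kcal/mol) but less than twice as far; none of these numbers says how accurate either level is.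

This pair's own move of the gap, 0.6 kcal/mol, lies within the 0.7 kcal/mol of eight in ten; at B3LYP/def2-SVP the two are too close to call; at B3LYP-D3(BJ)/def2-SVP the cyano member has the lower barrier.

How often such an estimate holds was counted on some computed cases of the class; for further cases it may hold less often.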